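The reaction as drawn is `C1C[C:3]([CH-:6][N+:10](C2CC2)=[CH2:9])=[C:2]([CH3:5])C1>>C1C/[C:3](=[CH:6]/[N:10](C2CC2)[CH3:9])[C:2](=[CH2:5])C1`. The reactant contains a five-membered carbon ring with one double bond in it. That double bond joins C2 and C3. C2 carries the methyl carbon C5, which holds H5. C3 carries C6, the carbon with the formal negative charge, and C6 is bonded to N10, the atom with the formal positive charge. N10 also bears a cyclopropyl group and a double bond to the methylene carbon C9. In the product, the former H5 is bonded to C9 and neither C6 nor N10 has a formal charge. As drawn, from left to right, this step is a [1,6] shift of hydrogen from a methyl group, cis to the dipole on the far carbon of the vinyl group, to the methylene end of a vinyl azomethine ylide, giving an N-methyl-1-aminodiene.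

As drawn, H5-C5 breaks and H5-C9 forms in the same step. C2-C3 drops to a single bond and N10-C9 drops to a single bond. C3-C6 rises to a double bond and C5-C2 rises to a double bond. How high is the saddle point of this step above the reactant? Does that height stay the same when only the level of theory changes on fixed geometries? And how much energy separates the two ends of the path?

Unless something else is named, an energy here is an electronic energy at ωB97M-V/def2-TZVP on geometries from B3LYP-D3(BJ)/def2-SVP in the gas phase and a barrier is counted from the reactant at its lowest located minimum. On that basis, the calculation assigns the step a 7.7 kcal/mol barrier above the reactant at its lowest located minimum, in electronic energy at ωB97M-V/def2-TZVP//B3LYP-D3(BJ)/def2-SVP in the gas phase. For one and the same saddle point, the barrier in electronic energy above the reactant at its lowest located minimum in the gas phase, always with the saddle point and the minima on both sides as optimised at B3LYP-D3(BJ)/def2-SVP, comes to 5.5 kcal/mol at B3LYP-D3(BJ)/def2-SVP, 5.7 kcal/mol at B3LYP-D3(BJ)/6-31G(d), 7.8 kcal/mol at B3LYP-D3(BJ)/def2-TZVP and 7.7 kcal/mol at ωB97M-V/def2-TZVP. Two of these values can now be set beside the level that supplied the geometries. With B3LYP-D3(BJ)/def2-SVP as the reference, B3LYP-D3(BJ)/6-31G(d)//B3LYP-D3(BJ)/def2-SVP moves the barrier, counted from the reactant at its lowest located minimum, by no more than 0.2 kcal/mol, in electronic energy in the gas phase: the two values count as about the same. With B3LYP-D3(BJ)/def2-SVP as the reference, B3LYP-D3(BJ)/def2-TZVP//B3LYP-D3(BJ)/def2-SVP gives a barrier, counted from the reactant at its lowest located minimum, that is 2.3 kcal/mol higher, in electronic energy in the gas phase.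

The step leads on to the product. The step has a reaction energy that comes to -26.4 kcal/mol between the minima at the two ends of the path, in electronic energy at ωB97M-V/def2-TZVP//B3LYP-D3(BJ)/def2-SVP in the gas phase. The path shows a reaction energy that comes to -21.7 kcal/mol between the minima at the two ends of the path, in electronic energy at B3LYP-D3(BJ)/def2-SVP in the gas phase.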